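The reaction `O=c1o[cH:7][cH:8][cH:6][cH:5]1.CO[C:9]#[C:1]C>>CO[C:9]1=[C:1](C)[C@H:7]2OC(=O)[C@@H:5]1[CH:6]=[CH:8]2` asks for two new carbon-carbon bonds, C5-C9 and C7-C1, and for none to be broken. As drawn, from left to right, this step is a Diels-Alder reaction of a 2-pyrone with an alkyne.

Read the labels off the partners. The pyrone `O=c1o[cH:7][cH:8][cH:6][cH:5]1` is a six-membered ring of five carbons and one oxygen. Its carbonyl carbon stands between the ring oxygen and C5. C7 is bonded to the ring oxygen on the other side, and C8 and C6 complete the ring between C7 and C5. So the two atoms that take on new partners, C5 and C7, are the two ends of the chain C5, C6, C8, C7. The alkyne `CO[C:9]#[C:1]C` has C9 and C1 in its triple bond: C9 carries the methoxy group and C1 carries the methyl group.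

The product `CO[C:9]1=[C:1](C)[C@H:7]2OC(=O)[C@@H:5]1[CH:6]=[CH:8]2` keeps every atom of both partners. C5 and C7 are now bridgeheads, joined through C6 and C8, through C9 and C1, and through the bridge of the ring oxygen and the carbonyl carbon. The methoxy-bearing carbon is bonded to C5 and the methyl-bearing carbon to C7. C6 and C8 take on no new partner: they stay bonded to each other and to C5 and C7. As drawn, C9 and C1 share a double bond, C6 and C8 share a double bond, and C5-C6 and C8-C7 are single bonds.

To follow this along the path, note that the level is B3LYP-D3(BJ)/def2-SVP in the gas phase and the energies are given in electronic energy, unless something else is named; a barrier is counted from the complex of the two partners. For the bonds, bond orders are Wiberg bond orders in the IAO basis.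

Take the pairs C5 with C9 and C7 with C1. 26% into the stretch of the path in which the bonds change, the electronic energy at B3LYP-D3(BJ)/def2-SVP in the gas phase stands at 25.9 kcal/mol above the complex of the two partners; C5-C9 is 2.56 Å long (bond order 0.14), C7-C1 is 2.20 Å long (0.27).

Where does the transition state lie? The transition state comes at 35% of the stretch of the path in which the bonds change.

How high does it stand? The calculation finds a barrier of 27.3 kcal/mol in electronic energy above the complex of the two partners at B3LYP-D3(BJ)/def2-SVP in the gas phase. Beside that stands a barrier of 29.9 kcal/mol in electronic energy above the complex of the two partners at ωB97M-V/def2-TZVP//B3LYP-D3(BJ)/def2-SVP in the gas phase.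

How much of the change in bond order has been made there? The two forming bonds have made 32% of their change in bond order at the transition state, on average: by that measure (under 40% early, over 60% late) it is early; where it lies on the way, in per cent of the stretch, is another measure.

Along the path the bonds change in one stage. Look again at the same two pairs of atoms, C5 with C9 and C7 with C1. 52% into the stretch of the path in which the bonds change, the electronic energy at B3LYP-D3(BJ)/def2-SVP in the gas phase stands at 20.4 kcal/mol above the complex of the two partners; C5-C9 is 2.29 Å long (bond order 0.42), C7-C1 is 1.85 Å long (0.70). The point at 52% of that stretch is not the path's end: its energy stands 54.1 kcal/mol above the minimum at the product end of the path. The calculation puts the whole step at a reaction energy of -33.7 kcal/mol in electronic energy between the minima at the two ends of the path at B3LYP-D3(BJ)/def2-SVP in the gas phase.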